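Let us write the step on the board: `CO[C:5]1=[C:6](Cl)[CH2:7][N:8]=[N:3][CH2:1]1>>CO[C:5]([C:6](Cl)=[CH2:7])=[CH2:1].[N:8]#[N:3]`.

At first sight the forecaster thought that dinitrogen and a conjugated diene should be much more stable than this ring. The forecaster concluded that the step should release a great deal of energy.

Now we read the drawing slowly. The ring has six atoms, in the order C1, C5, C6, C7, N8, N3. C5 carries the methoxy group and C6 carries the chlorine. C5 and C6 share one ring double bond, N3 and N8 share the other, and C1 and C7 are the two methylene carbons that tie the nitrogens to the rest of the ring. C7-N8 and C1-N3 break. C7-C6 and C5-C1 rise to double bonds, C6-C5 drops to a single bond, and N3-N8 becomes the triple bond of dinitrogen.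

As drawn, from left to right, this step is a retro-Diels-Alder loss of dinitrogen from a 3,6-dihydropyridazine to a diene.

The forecaster inferred that so large a gain should place the transition state early on the path. The forecaster reasoned that cyclic azo compounds should lose dinitrogen under mild heating. It thought that this six-membered ring should have nothing extra to release. On those two thoughts the forecaster guessed one figure for the barrier.

The forecaster argued that the methoxy group on C5 should be a strong donor into the new diene and should ease partial positive character on C1 as C1-N3 stretched. It reasoned that the chlorine on C6 should be the weaker influence, acting mostly by induction, and that C7-N8 should stay the shorter bond. It expected C1-N3 to be the longer of the two at the transition state.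

Now we open the calculation, and we need its convention. What follows is electronic energy at ωB97M-V/def2-TZVP on geometries from B3LYP-D3(BJ)/def2-SVP in the gas phase wherever nothing else is named, with each barrier counted from the reactant at its lowest located minimum.

Between the two sides of the board the calculation has a reaction energy of -41.5 kcal/mol in electronic energy between the separate, relaxed molecules of the two sides at ωB97M-V/def2-TZVP//B3LYP-D3(BJ)/def2-SVP in the gas phase. Next we ask how high the climb is from the ring. The barrier in electronic energy above the reactant at its lowest located minimum in the gas phase, always with the saddle point and the minima on both sides as optimised at B3LYP-D3(BJ)/def2-SVP, comes to 11.3 kcal/mol at B3LYP-D3(BJ)/def2-SVP, 12.7 kcal/mol at M06-2X/6-31G(d), 15.1 kcal/mol at PBE0-D3(BJ)/def2-SVP, 16.6 kcal/mol at ωB97X-D/def2-SVP and 13.0 kcal/mol at ωB97M-V/def2-TZVP. The blind forecast of 29.0 kcal/mol for the barrier in electronic energy above the reactant at its lowest located minimum at ωB97M-V/def2-TZVP//B3LYP-D3(BJ)/def2-SVP in the gas phase came out 16.0 kcal/mol too high.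

The surrounding medium is the next thing on the board. Going from the gas phase to the SMD (solvation model based on density) continuum model of acetonitrile at B3LYP-D3(BJ)/def2-SVP, in electronic energy, moves the barrier, counted from the reactant at its lowest located minimum, by 0.6 kcal/mol, which counts as about the same. Going from the gas phase to the SMD (solvation model based on density) continuum model of toluene at B3LYP-D3(BJ)/def2-SVP, in electronic energy, moves the barrier, counted from the reactant at its lowest located minimum, by 0.7 kcal/mol, which counts as about the same. As for the shape of the climb, the path runs in one stage.

We turn to the two carbon-nitrogen bonds. The optimised ring has a C7-N8 distance of 1.49 Å at the reactant end of the path and a C1-N3 distance of 1.49 Å. We follow each bond up to the saddle point, starting with C7-N8. The optimised structure there has a C7-N8 distance of 1.77 Å at the transition state. The forecast of 1.97 Å for C7-N8 came out 0.20 Å too long. The other bond stands at a C1-N3 distance of 1.87 Å. The forecast of 2.08 Å for C1-N3 came out 0.21 Å too long.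

We need one more convention for the next question. Bond orders are Wiberg bond orders in the IAO basis and charges are IAO charges, at B3LYP-D3(BJ)/def2-SVP. The breaking pair shows C7-N8 with a bond order of 0.63 at the transition state and C1-N3 with a bond order of 0.58. Among the carbon-carbon bonds we find C7-C6 with a bond order of 1.25, C5-C1 with a bond order of 1.24 and C6-C5 with a bond order of 1.44. Between the nitrogens the calculation has N3-N8 with a bond order of 2.33.

Now we ask how far the breaking pair has come. C7-N8 has covered 35% of the way to its product bond order, and C1-N3 has covered 41% of the way to its product bond order. The two breaking bonds have made 38% of their change in bond order on average. The blind forecast that the transition state would be early holds: this is an early transition state.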